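Start with what hangs on the reacting atoms in `C[SiH:2](C)[CH2:5][C:9](C(=O)C(F)(F)F)=[O:8]>>C[SiH:2](C)[O:8][C:9](C(=O)C(F)(F)F)=[CH2:5]`: Si2 carries two methyl groups and one hydrogen, C5 carries two hydrogens, and C9 carries a carbonyl group whose carbon bears the trifluoromethyl group.

As drawn, from left to right, this step is a 1,3-shift of a silyl group from carbon to oxygen.

On the left stands a diketone with its two carbonyl groups on neighbouring carbons, O8 being the oxygen of the carbonyl at C9. Its dimethylsilyl group hangs on the methylene carbon C5, so the chain runs Si2, C5, C9, O8: four atoms in a row, with silicon at one end and oxygen at the other. On the right stands a silyl enol ether that is also a trifluoromethyl ketone: O8 links Si2 to C9, and C5 is now the terminal methylene end of a carbon-carbon double bond. New on the product side is Si2-O8; gone is Si2-C5. Si2 passes from C5 to O8. C5-C9 rises to a double bond, and C9-O8 drops to a single bond.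

Each reaction energy is taken between the reactant and the product, each at its lowest located minimum; electronic energies in the gas phase are used throughout; one set of geometries, optimised at B3LYP-D3(BJ)/def2-SVP, serves both levels. This step's reaction energy reads -12.8 kcal/mol at B3LYP-D3(BJ)/def2-SVP and -14.0 kcal/mol at ωB97M-V/def2-TZVP; that is a shift of -1.2 kcal/mol. Among the 203 steps counted for this class, the same change of level shifts the reaction energy by -1.8 kcal/mol in the median, by -2.6 kcal/mol to -0.4 kcal/mol in eight of ten; this step, one of those counted, lies inside that span. On a further step of the class, the estimate of the reaction energy at ωB97M-V/def2-TZVP is the value at B3LYP-D3(BJ)/def2-SVP less 1.8 kcal/mol, give or take 1.4 kcal/mol, as far as that span reaches from the median; it is the shift's spread that the margin measures: how near either level comes to the true value is another matter. For this step the rule yields -12.8 kcal/mol less 1.8 kcal/mol, that is -14.6 kcal/mol; the value computed at ωB97M-V/def2-TZVP is -14.0 kcal/mol; the two values lie 0.6 kcal/mol apart, inside the margin.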